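A: Look at the groups around the reacting atoms in `CC(C)[C:1](=[CH2:2])[CH2:6][N+:5](C)(C)[O-:8]>>CC(C)[C:1]([CH2:2][O:8][N:5](C)C)=[CH2:6]`. C1 carries an isopropyl group, the methylene end C2 and the methylene C6. C6 is bonded to N5, which bears two methyl groups and the oxygen O8, with a positive formal charge on N5 and a negative one on O8.

B: Which bonds change?

A: C2-O8 forms and C6-N5 breaks. C1-C6 rises to a double bond, and C2-C1 drops to a single bond.

A: The step drawn here, read from left to right, is a [2,3]-Meisenheimer rearrangement of an allylic amine oxide.

B: What would one expect from the structures alone?

A: The forecaster reasoned that the charge-separated reactant should have nothing around it to stabilize its charges. It expected a neutral product with a strong carbon-oxygen bond to lie below that reactant. The forecaster judged that the isopropyl group would neither add nor remove alkene stabilization. The forecaster thought the oxide oxygen a good nucleophile and the ammonium nitrogen a good leaving group. It reasoned that C2 would be open to attack and that the isopropyl group on C1 would stand away from the forming bond. The forecaster concluded that the barrier should be easy to cross and that the step should run downhill.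

B: How high is the saddle point?

A: What follows is electronic energy at ωB97M-V/def2-TZVP on geometries from B3LYP-D3(BJ)/def2-SVP in the gas phase, with each barrier counted from the reactant at its lowest located minimum, wherever nothing else is named. The saddle point has a barrier of 25.0 kcal/mol at ωB97M-V/def2-TZVP//B3LYP-D3(BJ)/def2-SVP in the gas phase, in electronic energy, above the reactant at its lowest located minimum. The blind forecast of 21.0 kcal/mol for the barrier in electronic energy above the reactant at its lowest located minimum at ωB97M-V/def2-TZVP//B3LYP-D3(BJ)/def2-SVP in the gas phase lies 4.0 kcal/mol under the calculated value.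

B: Does the count have a second starting point?

A: Yes, and the calculation gives a barrier of 19.1 kcal/mol at ωB97M-V/def2-TZVP//B3LYP-D3(BJ)/def2-SVP in the gas phase, in electronic energy, above the minimum at the reactant end of the path.

B: What do other levels say on the same structures?

A: On the geometries optimised at B3LYP-D3(BJ)/def2-SVP, the saddle point's and those of the minima on both sides, the barrier in electronic energy above the reactant at its lowest located minimum in the gas phase comes to 14.3 kcal/mol at B3LYP-D3(BJ)/def2-SVP, 16.3 kcal/mol at B3LYP-D3(BJ)/def2-TZVP, 17.3 kcal/mol at PBE0-D3(BJ)/def2-SVP, 19.8 kcal/mol at PBE0-D3(BJ)/def2-TZVP and 25.0 kcal/mol at ωB97M-V/def2-TZVP.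

B: And counted against the level of the geometries?

A: Going from B3LYP-D3(BJ)/def2-SVP to B3LYP-D3(BJ)/def2-TZVP//B3LYP-D3(BJ)/def2-SVP, in electronic energy in the gas phase, raises the barrier, counted from the reactant at its lowest located minimum, by 2.0 kcal/mol. Next, going from B3LYP-D3(BJ)/def2-SVP to PBE0-D3(BJ)/def2-SVP//B3LYP-D3(BJ)/def2-SVP, in electronic energy in the gas phase, raises the barrier, counted from the reactant at its lowest located minimum, by 3.0 kcal/mol. Finally, going from B3LYP-D3(BJ)/def2-SVP to PBE0-D3(BJ)/def2-TZVP//B3LYP-D3(BJ)/def2-SVP, in electronic energy in the gas phase, raises the barrier, counted from the reactant at its lowest located minimum, by 5.5 kcal/mol.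

B: Where does the step lead?

A: It leads to `[CH2:6]=[C:1]([CH2:2][O:8][N:5](C)C)C(C)C`, where O8 sits on C2 and N5 keeps its two methyl groups. The path has a -17.5 kcal/mol reaction energy at ωB97M-V/def2-TZVP//B3LYP-D3(BJ)/def2-SVP in the gas phase, in electronic energy, between the minima at the two ends of the path. It also has a -20.7 kcal/mol reaction energy at B3LYP-D3(BJ)/def2-SVP in the gas phase, in electronic energy, between the minima at the two ends of the path. The step shows a -11.7 kcal/mol reaction energy at ωB97M-V/def2-TZVP//B3LYP-D3(BJ)/def2-SVP in the gas phase, in electronic energy, between the reactant and the product, each at its lowest located minimum. The blind forecast of -30.0 kcal/mol for the reaction energy in electronic energy between the reactant and the product, each at its lowest located minimum at ωB97M-V/def2-TZVP//B3LYP-D3(BJ)/def2-SVP in the gas phase lies 18.3 kcal/mol under the calculated value.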